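As drawn, `C=C[N:8]=[N+:5]=[N-:9].FC(F)(F)C[C:1]#[CH:6]>>C=C[n:8]1[n:5][n:9][cH:6][c:1]1CC(F)(F)F` joins the vinyl azide `C=C[N:8]=[N+:5]=[N-:9]` to the terminal alkyne `[CH:6]#[C:1]CC(F)(F)F`. The second member keeps the same azide and takes the alkyne `[CH:6]#[C:1]COC(C)C` as its partner. In both reactions N8, the azide nitrogen that carries the vinyl group, bonds to the internal alkyne carbon C1, and N8-C1 forms. N9, the terminal azide nitrogen, bonds to the alkyne carbon C6, which bears hydrogen, and N9-C6 forms. Neither varied group stands on a reacting atom. C1 carries a methylene in both members, and that methylene bears the trifluoromethyl group in one member and the isopropoxy group, through its oxygen, in the other. The one change thus sits on the carbon next to C1.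

The forecaster reasoned that each group would act on the triple bond only inductively, through the methylene. It reasoned that anything pulling electron density out of the triple bond should lower the barrier. The forecaster judged the trifluoromethyl group to pull on the alkyne more strongly than the isopropoxy group. The forecaster expected the trifluoromethyl member to have the lower barrier, and it expected the margin to be small with the methylene insulating the group.

Energies are given in electronic energy at ωB97M-V/def2-TZVP//B3LYP-D3(BJ)/def2-SVP in the gas phase and a barrier is counted from the separated molecules, unless something else is named. The blind forecast that the trifluoromethyl member would have the lower barrier does not hold: the barrier in electronic energy above the separated molecules at ωB97M-V/def2-TZVP//B3LYP-D3(BJ)/def2-SVP in the gas phase for the isopropoxy member, 18.0 kcal/mol, is lower than that for the trifluoromethyl member, 20.2 kcal/mol. On the size of the gap, the blind forecast of 1.2 kcal/mol for the gap by which the trifluoromethyl member would lie below the other, both barriers taken in electronic energy above the separated molecules at ωB97M-V/def2-TZVP//B3LYP-D3(BJ)/def2-SVP in the gas phase, came out 3.4 kcal/mol too large. From one member to the other, the barrier in electronic energy above the separated molecules at ωB97M-V/def2-TZVP//B3LYP-D3(BJ)/def2-SVP in the gas phase of the isopropoxy member lies 2.2 kcal/mol below that of the trifluoromethyl member.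

The distances to ask about at the transition state are N8-C1, on the carbon beside the change, and then N9-C6. In the optimised structures, N8-C1 at the transition state of the trifluoromethyl member, 2.22 Å, is longer than N9-C6, 2.12 Å. N9-C6 at the transition state of the isopropoxy member, 2.14 Å, is shorter than N8-C1, 2.22 Å. Bond orders are Wiberg bond orders in the IAO basis, at B3LYP-D3(BJ)/def2-SVP. Setting distances and bond-order progress side by side, the two members are about the same in the N8-C1 distance, the N9-C6 distance, the share of its change in bond order that N8-C1 has made and the share of its change in bond order that N9-C6 has made, all at the transition state. Within each member, N9-C6 and N8-C1 are about equally far along at the transition state of the trifluoromethyl member, and at the transition state of the isopropoxy member, N9-C6 and N8-C1 are about equally far along. On the position along the path, the transition state is early in both members.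

The step ends in the triazoles `C=C[n:8]1[n:5][n:9][cH:6][c:1]1CC(F)(F)F` and `C=C[n:8]1[n:5][n:9][cH:6][c:1]1COC(C)C`, with the substituted ring carbon C1 bonded to N8. For these two products, the reaction energy in electronic energy between the separate, relaxed molecules of the two sides at ωB97M-V/def2-TZVP//B3LYP-D3(BJ)/def2-SVP in the gas phase for the trifluoromethyl member, -71.7 kcal/mol, is higher than that for the isopropoxy member, -74.0 kcal/mol. Beside the earlier barriers stands a second pair: the barrier in electronic energy above the separated molecules at B3LYP-D3(BJ)/def2-SVP in the gas phase for the isopropoxy member, 10.4 kcal/mol, is lower than that for the trifluoromethyl member, 13.9 kcal/mol.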